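`C[C:5](O)=[O:7].C[C:1](N)=[CH2:3]`

Notes to self, four-atom ring: at the saddle point the reacting atoms C1, C3, C5 and O7 form a ring of four atoms, and every bond that changes lies in it. The partners are `C[C:5](O)=[O:7]` and `C[C:1](N)=[CH2:3]`; the product is `C[C@@:5]1(O)[O:7][C@:1](C)(N)[CH2:3]1`. Read off the drawings: C5 is the carbonyl carbon of the acid and carries a methyl and a hydroxyl group, and O7 is the carbonyl oxygen. C1 carries a methyl and an amino group, and C3 is the methylene end of the alkene. C5-C3 forms. O7-C1 forms. C1-C3 drops to a single bond, and C5-O7 drops to a single bond as well. So two double bonds are traded for two new single bonds, and the product as drawn has one oxygen and three carbons in its ring, with C1 and C5 as stereocentres.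

Geometry: the saddle point and the minima on both sides were optimised at B3LYP-D3(BJ)/def2-SVP in the gas phase; every other level is a single point on those structures.

Open questions for this step: how high is the barrier at the geometry's own level, what do the other two levels give, and which way does each differ from the first?

Convention before any energy: barriers are counted from the separated molecules; unless something else is named they are given in electronic energy, in the gas phase, at B3LYP-D3(BJ)/def2-SVP.

For the geometry's own level the calculation finds a barrier in electronic energy above the separated molecules at B3LYP-D3(BJ)/def2-SVP in the gas phase that comes to 36.1 kcal/mol. Next in the list of levels comes a barrier in electronic energy above the separated molecules at B3LYP/def2-SVP//B3LYP-D3(BJ)/def2-SVP in the gas phase that comes to 42.1 kcal/mol. The third entry is a barrier in electronic energy above the separated molecules at ωB97M-V/def2-TZVP//B3LYP-D3(BJ)/def2-SVP in the gas phase that comes to 36.0 kcal/mol.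

Now the shifts against the geometry's own level, same order. In electronic energy in the gas phase, the change from B3LYP-D3(BJ)/def2-SVP to B3LYP/def2-SVP//B3LYP-D3(BJ)/def2-SVP raises the barrier, counted from the separated molecules, by 6.0 kcal/mol. In electronic energy in the gas phase, the change from B3LYP-D3(BJ)/def2-SVP to ωB97M-V/def2-TZVP//B3LYP-D3(BJ)/def2-SVP moves the barrier, counted from the separated molecules, by 0.1 kcal/mol, which counts as about the same.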